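`O=[C:6]([N:9]=[N+:1]=[N-:4])[C:2]1(C2CCC2)CC1`

The carbonyl carbon C6 carries three neighbours as drawn: the carbonyl oxygen, N9 of the azide group, and C2. C2 is a ring atom of a three-membered ring and also bears a four-membered ring as its substituent, so it has no hydrogen and is bonded to four carbons. The azide chain runs from N9 through N1, which has the formal positive charge, to N4, which has the formal negative charge.

The step as drawn is `O=[C:6]([N:9]=[N+:1]=[N-:4])[C:2]1(C2CCC2)CC1>>[N:4]#[N:1].O=[C:6]=[N:9][C:2]1(C2CCC2)CC1`.

The step drawn here, read from left to right, is a Curtius rearrangement.

One bond forms, C2-N9, and two break, C2-C6 and N9-N1. C6-N9 rises to a double bond, and N1-N4 becomes the triple bond of dinitrogen. The ring carbon C2 therefore changes partner from C6 to N9 and takes both of its rings along, while N1 and N4 depart as a separate molecule.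

The saddle point for this change and the minima on both sides were optimised at B3LYP-D3(BJ)/def2-SVP. Each other level enters as a single point on those structures. What remains open is narrow: how high is the barrier at each level, how much energy separates the two sides, and how far do these values differ from one level to another?

In what follows, energies are given in electronic energy at B3LYP-D3(BJ)/def2-SVP in the gas phase, unless something else is named, and a barrier is counted from the reactant at its lowest located minimum. The geometry's own level provides the reference, with a 39.1 kcal/mol barrier in electronic energy above the reactant at its lowest located minimum at B3LYP-D3(BJ)/def2-SVP in the gas phase. The first single point yields a 36.4 kcal/mol barrier in electronic energy above the reactant at its lowest located minimum at M06-2X/6-31G(d)//B3LYP-D3(BJ)/def2-SVP in the gas phase. Keeping the same functional and changing the basis set, the calculation arrives at a 33.7 kcal/mol barrier in electronic energy above the reactant at its lowest located minimum at M06-2X/6-311+G(d,p)//B3LYP-D3(BJ)/def2-SVP in the gas phase. A change of both functional and basis set leads to a 38.5 kcal/mol barrier in electronic energy above the reactant at its lowest located minimum at PBE0-D3(BJ)/def2-TZVP//B3LYP-D3(BJ)/def2-SVP in the gas phase.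

Now the two sides of the step, each molecule taken on its own. The reference value here is a reaction energy of -41.9 kcal/mol in electronic energy between the separate, relaxed molecules of the two sides at B3LYP-D3(BJ)/def2-SVP in the gas phase. The first single point gives a reaction energy of -45.8 kcal/mol in electronic energy between the separate, relaxed molecules of the two sides at M06-2X/6-31G(d)//B3LYP-D3(BJ)/def2-SVP in the gas phase. The second comes to a reaction energy of -49.9 kcal/mol in electronic energy between the separate, relaxed molecules of the two sides at M06-2X/6-311+G(d,p)//B3LYP-D3(BJ)/def2-SVP in the gas phase. The third stands at a reaction energy of -40.6 kcal/mol in electronic energy between the separate, relaxed molecules of the two sides at PBE0-D3(BJ)/def2-TZVP//B3LYP-D3(BJ)/def2-SVP in the gas phase.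

Each barrier can now be set against the reference, in the same sequence of levels. For the first single point, going from B3LYP-D3(BJ)/def2-SVP to M06-2X/6-31G(d)//B3LYP-D3(BJ)/def2-SVP, in electronic energy in the gas phase, lowers the barrier, counted from the reactant at its lowest located minimum, by 2.7 kcal/mol. For the second, going from B3LYP-D3(BJ)/def2-SVP to M06-2X/6-311+G(d,p)//B3LYP-D3(BJ)/def2-SVP, in electronic energy in the gas phase, lowers the barrier, counted from the reactant at its lowest located minimum, by 5.4 kcal/mol. For the third, going from B3LYP-D3(BJ)/def2-SVP to PBE0-D3(BJ)/def2-TZVP//B3LYP-D3(BJ)/def2-SVP, in electronic energy in the gas phase, moves the barrier, counted from the reactant at its lowest located minimum, by 0.6 kcal/mol, which counts as about the same.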